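A: The first thing the forecaster saw was this pair of structures: `C[SiH:8](C)[C@H:7]1[CH:6]=[CH:9][CH:4]=[C:2]1C(=O)C(F)(F)F>>C[SiH:8](C)[C@@H:6]1[CH:7]=[C:2](C(=O)C(F)(F)F)[CH:4]=[CH:9]1`. The forecaster pictured silicon moving from C7 to its neighbour C6 on one face of the ring.

B: What do the structures show as drawn?

A: As drawn, from left to right, this step is a [1,5]-sigmatropic shift of a silyl group around a cyclopentadiene ring.

A: The reactant has a five-membered carbon ring. Silicon bears two methyl groups and a hydrogen and is attached at C7, and the trifluoroacetyl group stands on C2. In the reactant the double bonds are C6-C9 and C4-C2. The product has silicon on C6, with double bonds at C7-C2 and C9-C4. Si8-C7 breaks and Si8-C6 forms. C7-C2 and C9-C4 rise to double bonds, and C6-C9 and C4-C2 drop to single bonds.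

B: What did the forecaster make of the transition state?

A: The forecaster pictured a bridged arrangement, with silicon roughly equidistant from C6 and C7 above the ring. It reasoned that the two partial bonds would be close to equal and that each would be stretched beyond a normal silicon-carbon single bond.

B: And its position along the path?

A: The forecaster reasoned that the acyl group would go from a terminal carbon of the conjugated diene to an internal one, with only a slight change in conjugation. It concluded that the two minima should lie close in energy and that the transition state should be central.

B: What about the cost of the climb?

A: The forecaster reasoned that silicon would stretch its long bonds to carbon easily, so the bridged geometry should come cheaply. The dimethylsilyl group was thought to put nothing in the way of bridging.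

B: And the ketone on C2?

A: The forecaster mistakenly placed C2 at a node of the charge distribution, though in a cyclopentadienyl ring that carbon shares the charge and can pass it to the ketone by conjugation, and from that mistake reasoned that the trifluoroacetyl group should give only modest help by induction. It expected that group to ease the barrier slightly, and it expected no obstruction of the shift.

B: Then to the calculation. Where does Si8-C7 stand?

A: The path opens with Si8-C7 at 1.95 Å at the reactant end of the path and passes through Si8-C7 at 2.24 Å at the transition state. The forecast of 2.28 Å for Si8-C7 is 0.04 Å longer than the calculated value and counts as a hit.

B: And on the other side of silicon?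

A: On that side stand Si8-C6 at 1.95 Å at the product end of the path and Si8-C6 at 2.19 Å at the transition state. The forecast of 2.25 Å for Si8-C6 is 0.06 Å longer than the calculated value and counts as a hit.

B: Can you set the two side by side?

A: Si8-C6 at the transition state, 2.19 Å, is shorter than Si8-C7, 2.24 Å.

B: What do the bonds themselves look like at the saddle point?

A: The bond orders are of Wiberg's kind, in the IAO basis and the charges are IAO charges, at B3LYP-D3(BJ)/def2-SVP. Silicon's two bonds to the ring show Si8-C6 with a bond order of 0.40 at the transition state beside Si8-C7 with a bond order of 0.34. Si8-C6 stands at 53% of its change in bond order, and Si8-C7 stands at 58% of its change in bond order. The two forming and breaking bonds have made 55% of their change in bond order on average. The blind forecast that the transition state would be central holds: the transition state is central. Si8-C7 and Si8-C6 are about equally far along at the transition state.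

B: And the ring?

A: Its carbon framework shows C7-C2 with a bond order of 1.29 at the transition state and C9-C4 with a bond order of 1.53. Beside these stand C6-C9 with a bond order of 1.27 and C4-C2 with a bond order of 1.31.

B: Where does the charge sit?

A: Silicon carries 0.98 e on Si8 at the reactant end of the path and 1.00 e on Si8 at the transition state. The old attachment point shows -0.35 e on C7 at the reactant end of the path and -0.19 e on C7 at the transition state. The new one shows -0.11 e on C6 at the reactant end of the path and -0.22 e on C6 at the transition state.

B: How do the energies of the step look?

A: Unless something else is named, an energy here is an electronic energy at ωB97M-V/def2-TZVP on geometries from B3LYP-D3(BJ)/def2-SVP in the gas phase, and a barrier is counted from the minimum at the reactant end of the path. The energy balance of the step comes out as a reaction energy of 2.7 kcal/mol in electronic energy between the minima at the two ends of the path at ωB97M-V/def2-TZVP//B3LYP-D3(BJ)/def2-SVP in the gas phase.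

B: And how high is the climb?

A: The calculation gives a barrier in electronic energy above the minimum at the reactant end of the path at ωB97M-V/def2-TZVP//B3LYP-D3(BJ)/def2-SVP in the gas phase that comes to 11.4 kcal/mol. The blind forecast of 15.0 kcal/mol for the barrier in electronic energy above the minimum at the reactant end of the path at ωB97M-V/def2-TZVP//B3LYP-D3(BJ)/def2-SVP in the gas phase lies 3.6 kcal/mol over the calculated value.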